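`C[C:9](N)([C:3](N)=[CH2:8])[NH2:4]`

The bonds to be made and broken, C9-C8 and C3-N4 on the one hand and C9-N4 on the other, are read off the labelled reaction `C[C:9](N)([C:3](N)=[CH2:8])[NH2:4]>>C[C:9]1(N)[CH2:8][C:3]1(N)[NH2:4]`. A carbon-carbon bond forms, a carbon-nitrogen bond forms, a carbon-nitrogen bond breaks and a carbon-carbon double bond becomes a single bond: this pattern the step shares with the other members of its class, steps that start from one molecule, all from two public data sets, all recomputed alike. For the class it counts which bonds change and which of them share an atom, nothing else in the molecule; no member has more than 10 non-hydrogen atoms. The reactant is an open-chain alkene with a chain of four carbons and three amino groups. Its double bond joins the methylene end C8 to C3, which also bears an amino group and is singly bonded to C9. C9 is a saturated carbon with four substituents: C3, a methyl group, an unlabelled amino group and the amino group whose nitrogen is N4. In the step N4 passes from C9 to the adjacent C3: C9-N4 breaks and C3-N4 forms. The methylene end C8 attaches to C9, where C9-C8 forms, and C3-C8 drops to a single bond. At the saddle point the four reacting atoms C3, C8, C9 and N4 make up a ring of four atoms. The product is a cyclopropane: a new ring of three carbons, in which C3 bears two amino groups, C9 a methyl and an amino group, and C8 two hydrogens. Barriers from the minimum at the reactant end of the path, in electronic energy, in the gas phase, on geometries optimised at B3LYP-D3(BJ)/def2-SVP. Between B3LYP-D3(BJ)/def2-SVP and ωB97M-V/def2-TZVP this step's barrier moves by +1.6 kcal/mol: from 68.6 kcal/mol to 70.2 kcal/mol. That move has a median of -1.7 kcal/mol in its class (182 steps computed alike) and runs from -3.8 kcal/mol to +2.4 kcal/mol in eight of ten: this step lies inside that span. The class's median move, -1.7 kcal/mol, is smaller than the allowance, so it is the allowance that counts; the barrier at ωB97M-V/def2-TZVP of a next step computed alike is estimated by its barrier at B3LYP-D3(BJ)/def2-SVP with the class's median added, give or take 4.1 kcal/mol: in the class itself that held for eight of ten or more of the steps. Taken as it is, this step's barrier at B3LYP-D3(BJ)/def2-SVP misses the one at ωB97M-V/def2-TZVP by 1.6 kcal/mol; once the median is added the distance is 3.3 kcal/mol (the sum: 66.9 kcal/mol): within the allowance; for this one step adding the median widens the miss. This step is one of the 182 steps counted.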